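`C/[N+:9]([CH2-:2])=[CH:4]/[C:1](C)=O.FC(F)(F)[CH:7]=[CH2:6]>>C[N:9]1[CH2:2][CH2:6][C@@H:7](C(F)(F)F)[C@H:4]1[C:1](C)=O`

`C=C/[CH:4]=[N+:9](/C)[CH2-:2].FC(F)(F)[CH:7]=[CH2:6]>>C=C[C@@H:4]1[N:9](C)[CH2:2][CH2:6][C@@H:7]1C(F)(F)F`

One class holds both reactions shown: taken from left to right as drawn, either one is a 1,3-dipolar cycloaddition of an azomethine ylide to an alkene.

The single change between the two drawings is the group on C4: an acetyl group in the acetyl member, a vinyl group in the vinyl member. On the left-hand side of each reaction stand two separate molecules. One is the azomethine ylide, with a formal positive charge on N9, a formal negative charge on the methylene end C2, a methyl group on N9, and C4 doubly bonded to N9. The other is the alkene, with the trifluoromethyl group on C7 and a methylene end at C6. On the right-hand side of each stands one molecule, a neutral five-membered ring made of N9, C2, C6, C7 and C4. Two bonds form in both reactions: C4-C7 and C2-C6. C7-C6 drops to a single bond, and N9 carries single bonds alone on the right-hand side, with its formal charge gone. The changed group sits on C4 on both sides, directly on an atom whose bonds change. In the acetyl member its carbonyl carbon C1 is the atom bound to C4; in the vinyl member the point of attachment is an alkene carbon with no label. On the right-hand side C4 is the ring carbon between N9 and C7.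

The four reaction energies are computed at B3LYP-D3(BJ)/def2-SVP for the gas phase; the same structures, optimised at B3LYP-D3(BJ)/def2-SVP, are used for both kinds of energy, and the harmonic frequencies come from that level; lower means more negative or less positive, and a lower member is named only where the two differ by more than 1.0 kcal/mol; one definition serves both members: right-hand side less left-hand side, taken between the separate, relaxed molecules of the two sides; each free energy is that of ideal gases at 1 atm and 298.15 K; a product that is one molecule has less free motion than the two reactants had, and only the free energy counts that loss of entropy. In electronic energy the acetyl member shows a reaction energy of -54.0 kcal/mol, the vinyl member one of -63.3 kcal/mol; the two differ by 9.3 kcal/mol, with the vinyl member the lower. The reaction energies in free energy are -35.0 kcal/mol (the acetyl member) and -43.9 kcal/mol (the vinyl member): a difference of 8.9 kcal/mol, and the vinyl member lies lower. Run the vinyl member's reaction forwards and the acetyl member's backwards, on paper: the energy of that exchange is the vinyl member's reaction energy less the acetyl member's. From electronic energy to free energy, +19.0 kcal/mol is the shift of the acetyl member's reaction energy and +19.4 kcal/mol that of the vinyl member's; that takes the difference from -9.3 kcal/mol to -8.9 kcal/mol: a change of 0.4 kcal/mol. For this class the count runs over 381 pairs, which draw on 354 reactions: one reaction energy shifts by 18.6 kcal/mol and a pair's difference by 0.5 kcal/mol (median sizes); in eight pairs out of ten the difference changes by 1.0 kcal/mol at most; of 298 pairs with a lower member in electronic energy, that member is still the lower in free energy in 278, the other one in none, and the call is too close in 20; this pair is part of that count. Given a further pair from this class, take the difference as it stands in electronic energy and use that value in free energy: eight pairs out of ten stay within 1.0 kcal/mol; in 278 of the 298 ranked pairs the lower member stays the same; single reaction energies are shifted at least twice as much, 18.6 kcal/mol against 0.5 kcal/mol in the median; the counts compare one setting with the other and give no verdict on the harmonic treatment. This pair: a change of 0.4 kcal/mol in the difference, within the 1.0 kcal/mol that covers eight pairs in ten; in electronic energy as in free energy, the lower reaction energy belongs to the vinyl member.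

How often such an estimate holds was counted on some computed cases of the class; for further cases it may hold less often.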